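The ketene `O=[C:8]=[C:9](Cl)Cl` carries two chlorine atoms on C9, and its neighbour C8 carries the oxygen atom. The alkyne `CC[C:3]#[C:4]C(=O)N(C)C` has an ethyl group on C3 and a dimethylamide group on C4. The step as drawn is `O=[C:8]=[C:9](Cl)Cl.CC[C:3]#[C:4]C(=O)N(C)C>>CC[C:3]1=[C:4](C(=O)N(C)C)[C:8](=O)[C:9]1(Cl)Cl`. Two bonds form, C9-C3 and C8-C4, so the product holds a four-membered ring, and C9-C8 drops to a single bond while C3-C4 drops from a triple to a double bond. In that ring the two chlorine atoms stay on C9, and C8 keeps its oxygen atom as a carbonyl group. The step drawn here, read from left to right, is a [2+2] cycloaddition of a ketene with an alkyne to a cyclobutenone.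

The saddle point and the minima on both sides were optimised at B3LYP-D3(BJ)/def2-SVP, and every other level here is a single point on those geometries. How high is the barrier of this one saddle point at each level? How far do the numbers differ from level to level, and what does the dispersion term do? Unless the sentence names something else, read every energy as electronic energy at B3LYP-D3(BJ)/def2-SVP in the gas phase and every barrier as measured from the separated molecules.

The step has a 6.7 kcal/mol barrier above the separated molecules, in electronic energy at B3LYP-D3(BJ)/def2-SVP in the gas phase. The first single point omits the dispersion term and gives a 16.3 kcal/mol barrier above the separated molecules, in electronic energy at B3LYP/def2-SVP//B3LYP-D3(BJ)/def2-SVP in the gas phase. A change of basis set gives a 10.1 kcal/mol barrier above the separated molecules, in electronic energy at B3LYP-D3(BJ)/def2-TZVP//B3LYP-D3(BJ)/def2-SVP in the gas phase. Another functional, with its own basis set, gives a 10.9 kcal/mol barrier above the separated molecules, in electronic energy at M06-2X/6-311+G(d,p)//B3LYP-D3(BJ)/def2-SVP in the gas phase. A third functional appears here with two basis sets: the first yields an 11.8 kcal/mol barrier above the separated molecules, in electronic energy at ωB97X-D/6-311+G(d,p)//B3LYP-D3(BJ)/def2-SVP in the gas phase. The second yields a 14.0 kcal/mol barrier above the separated molecules, in electronic energy at ωB97X-D/def2-TZVP//B3LYP-D3(BJ)/def2-SVP in the gas phase.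

The same levels also apply to the other end of the step, where the ring stands closed. The calculation has a reaction energy of -62.8 kcal/mol between the separate, relaxed molecules of the two sides, in electronic energy at B3LYP-D3(BJ)/def2-SVP in the gas phase. The single point that omits the dispersion term comes to a reaction energy of -53.7 kcal/mol between the separate, relaxed molecules of the two sides, in electronic energy at B3LYP/def2-SVP//B3LYP-D3(BJ)/def2-SVP in the gas phase, and the change of basis set comes to a reaction energy of -53.4 kcal/mol between the separate, relaxed molecules of the two sides, in electronic energy at B3LYP-D3(BJ)/def2-TZVP//B3LYP-D3(BJ)/def2-SVP in the gas phase. The second functional in the series gives a reaction energy of -59.3 kcal/mol between the separate, relaxed molecules of the two sides, in electronic energy at M06-2X/6-311+G(d,p)//B3LYP-D3(BJ)/def2-SVP in the gas phase. The third gives a reaction energy of -61.8 kcal/mol between the separate, relaxed molecules of the two sides, in electronic energy at ωB97X-D/6-311+G(d,p)//B3LYP-D3(BJ)/def2-SVP in the gas phase with its first basis set and a reaction energy of -57.9 kcal/mol between the separate, relaxed molecules of the two sides, in electronic energy at ωB97X-D/def2-TZVP//B3LYP-D3(BJ)/def2-SVP in the gas phase with its second.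

What separates each barrier from that of the geometry's own level? The dispersion term stands at the start of the series: at B3LYP-D3(BJ)/def2-SVP, in electronic energy, the D3(BJ) dispersion term lowers the barrier, counted from the separated molecules, by 9.6 kcal/mol. The basis set comes next: set against B3LYP-D3(BJ)/def2-SVP, B3LYP-D3(BJ)/def2-TZVP//B3LYP-D3(BJ)/def2-SVP raises the barrier, counted from the separated molecules, by 3.4 kcal/mol; both barriers are in electronic energy in the gas phase. For the second functional, set against B3LYP-D3(BJ)/def2-SVP, M06-2X/6-311+G(d,p)//B3LYP-D3(BJ)/def2-SVP raises the barrier, counted from the separated molecules, by 4.2 kcal/mol; both barriers are in electronic energy in the gas phase. For the third, with its first basis set, set against B3LYP-D3(BJ)/def2-SVP, ωB97X-D/6-311+G(d,p)//B3LYP-D3(BJ)/def2-SVP raises the barrier, counted from the separated molecules, by 5.1 kcal/mol; both barriers are in electronic energy in the gas phase. With its second basis set, set against B3LYP-D3(BJ)/def2-SVP, ωB97X-D/def2-TZVP//B3LYP-D3(BJ)/def2-SVP raises the barrier, counted from the separated molecules, by 7.3 kcal/mol; both barriers are in electronic energy in the gas phase.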